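`C/[N+:2]([CH2-:3])=[CH:6]\C#N.C[CH:8]=[CH2:7]`

Same in both reactions: the partner `[CH2-:3]/[N+:2](C)=[CH:6]/C#N`, with a methyl group on N2, a methylene end at C3 and the cyano group on C6. Same too is the alkene end C7, a bare methylene, joined by its double bond to C8. Two bonds form, C6-C8 and C3-C7, and C8-C7 drops to a single bond, as does N2-C6. The product in each case is a five-membered ring. Labelled, the methyl case runs `C/[N+:2]([CH2-:3])=[CH:6]\C#N.C[CH:8]=[CH2:7]>>C[N:2]1[CH2:3][CH2:7][C@H:8](C)[C@@H:6]1C#N`, and the acetamido case runs `C/[N+:2]([CH2-:3])=[CH:6]\C#N.CC(=O)N[CH:8]=[CH2:7]>>CC(=O)N[C@H:8]1[C@@H:6](C#N)[N:2](C)[CH2:3][CH2:7]1`.

One thing differs, the group on C8: methyl in `[CH2:7]=[CH:8]C`, acetamido in `[CH2:7]=[CH:8]NC(C)=O`. In the acetamido partner it is the amide nitrogen that sits on C8. The change stands directly on a reacting atom: C8 is one end of the new bond C6-C8. Its neighbour C7 is the end that meets C3.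

Open points for later. What does the swap do to the barrier? Does the bond at C8 respond, or the one at C7, or both? Does the end of the step move?

Convention for these notes: the level is ωB97M-V/def2-TZVP//B3LYP-D3(BJ)/def2-SVP in the gas phase and the energies are given in electronic energy, unless something else is named; a barrier is counted from the separated molecules. Across the pair, from the methyl member to the acetamido member the barrier in electronic energy above the separated molecules at ωB97M-V/def2-TZVP//B3LYP-D3(BJ)/def2-SVP in the gas phase goes down by 1.6 kcal/mol, from 3.1 kcal/mol to 1.5 kcal/mol. For the same pair, the barrier in electronic energy above the separated molecules at B3LYP-D3(BJ)/def2-SVP in the gas phase for the methyl member, -0.3 kcal/mol, is higher than that for the acetamido member, -4.5 kcal/mol.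

Now the two transition states, bond by bond. The group sits on C8, and the bond to look at next is C6-C8. C6-C8 at the transition state of the acetamido member, 2.61 Å, is longer than that bond at the transition state of the methyl member, 2.49 Å. Then C3-C7, the new bond at the methylene end of the alkene: C3-C7 at the transition state of the methyl member, 2.31 Å, is longer than that bond at the transition state of the acetamido member, 2.21 Å.

How do the two distances sit within each member? C3-C7 at the transition state of the methyl member, 2.31 Å, is shorter than C6-C8, 2.49 Å. Turning to the acetamido side, C6-C8 at the transition state of the acetamido member, 2.61 Å, is longer than C3-C7, 2.21 Å.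

A note on bond orders for anything about progress: the bond orders are of Wiberg's kind, in the IAO basis, at B3LYP-D3(BJ)/def2-SVP. How far along are these structures overall? The transition state is early in both members. On the split between the new bonds, the two members are about the same in the share of its change in bond order that C6-C8 has made and the share of its change in bond order that C3-C7 has made, all at the transition state.

Where does each step end? The reaction energy in electronic energy between the separate, relaxed molecules of the two sides at ωB97M-V/def2-TZVP//B3LYP-D3(BJ)/def2-SVP in the gas phase for the methyl member, -63.6 kcal/mol, and that for the acetamido member, -63.8 kcal/mol, are about the same.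

Does the C6-C8 distance at the transition state go along with the barrier in this pair?

In this pair the lower barrier in electronic energy above the separated molecules at ωB97M-V/def2-TZVP//B3LYP-D3(BJ)/def2-SVP in the gas phase goes with the longer C6-C8 distance at the transition state.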